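`CO[c:8]1o[cH:4][cH:5][cH:6]1.COC(=O)[CH:3]=[O:7]>>COC(=O)[C@@H:3]1[C@@:8]2(OC)O[C@H:4]([CH:5]=[CH:6]2)[O:7]1`

`CC[c:8]1o[cH:4][cH:5][cH:6]1.COC(=O)[CH:3]=[O:7]>>CC[C@@:8]12O[C@@H:4]([CH:5]=[CH:6]1)[O:7][C@H:3]2C(=O)OC`

Taken from left to right as drawn, each of the two reactions is a hetero-Diels-Alder reaction of a diene with a heterodienophile.

One group separates the two reactions: the methoxy member carries a methoxy group where the ethyl member carries an ethyl group. The left-hand side of the methoxy member holds a furan carrying the methoxy group and methyl glyoxylate; the left-hand side of the ethyl member holds a furan carrying the ethyl group and methyl glyoxylate. In methyl glyoxylate, C3 is the aldehyde carbon and O7 the aldehyde oxygen. In each furan ring, C8 and C4 are the two carbons bonded to the ring oxygen, and C6 and C5 complete the ring between them. The right-hand side of each member is a single bridged bicyclic molecule: the former furan oxygen spans C8 and C4 across a six-membered ring of C8, C3, O7, C4, C5 and C6. The right-hand side has two bonds that the left-hand side has not: C8-C3 forms and C4-O7 forms. No pair of atoms loses its bond altogether. C3-O7 drops to a single bond, C8-C6 drops to a single bond, C5-C4 drops to a single bond, and C6-C5 rises to a double bond. On each side the changed group stands directly on C8, an atom whose bonds change.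

What is compared throughout is the reaction energy at B3LYP-D3(BJ)/def2-SVP in the gas phase; right-hand side less left-hand side, taken between the separate, relaxed molecules of the two sides: that is either member's reaction energy; structures are not part of the comparison: reactants and products are those of B3LYP-D3(BJ)/def2-SVP, and so are the harmonic frequencies; reaction energies are ranked with their signs, the more negative being the lower, and not ranked at 1.0 kcal/mol or less apart; the conditions behind a free energy are an ideal gas at 1 atm for each molecule, and 298.15 K; where two molecules become one, the free motion of two is traded for vibration in one, and the entropy so lost puts the reaction energy in free energy above the electronic one.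

The reaction energies in electronic energy are -1.2 kcal/mol (the methoxy member) and -0.6 kcal/mol (the ethyl member); with a difference of 0.6 kcal/mol no lower member is named.

In free energy the methoxy member shows a reaction energy of 15.7 kcal/mol, the ethyl member one of 16.9 kcal/mol; the two differ by 1.2 kcal/mol, with the methoxy member the lower.

On paper, the ethyl member's reaction forwards and the methoxy member's backwards add up to an exchange, whose energy is the ethyl member's reaction energy less the methoxy member's.

From electronic energy to free energy, +16.9 kcal/mol is the shift of the methoxy member's reaction energy and +17.5 kcal/mol that of the ethyl member's; with its sign, the difference is +0.6 kcal/mol before and +1.2 kcal/mol after the change, 0.6 kcal/mol apart.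

For 479 counted pairs from 470 reactions of the class, by size, reaction energies shift by 18.9 kcal/mol in the median and differences change by 0.3 kcal/mol; eight in ten differences change by no more than 0.7 kcal/mol; ranking is possible in electronic energy for 337 pairs: in free energy the ranking comes out the same in 317, opposite in none, too close to call in 20; this pair is one of the pairs counted for the class.

If a pair is a new one of this class, no correction is applied: the difference in electronic energy is taken over in free energy, and eight times out of ten that misses by 0.7 kcal/mol or less; in 317 of the 337 ranked pairs the lower member stays the same; single reaction energies are shifted at least twice as much, 18.9 kcal/mol against 0.3 kcal/mol in the median; the counts compare one setting with the other and give no verdict on the harmonic treatment.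

For this pair the rule is off by 0.6 kcal/mol, a miss within the 0.7 kcal/mol that covers eight pairs in ten; the call is too close in electronic energy; in free energy the lower reaction energy belongs to the methoxy member.

How often such an estimate holds was counted on some computed cases of the class; for further cases it may hold less often.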